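`OC[C:2](/[CH:7]=[CH:8]\[CH:9]=[CH2:4])=[CH2:5]>>OC[C:2]1=[CH:7][CH:8]=[CH:9][CH2:4][CH2:5]1`

`CCC(=O)[C:2](/[CH:7]=[CH:8]\[CH:9]=[CH2:4])=[CH2:5]>>CCC(=O)[C:2]1=[CH:7][CH:8]=[CH:9][CH2:4][CH2:5]1`

Taken from left to right as drawn, the one reaction is a 6 pi electrocyclic ring closure and so is the other.

In the hydroxymethyl member and the propanoyl member alike, the left-hand side is an open chain of six carbons, running C5, C2, C7, C8, C9, C4, with double bonds at C2-C5, C8-C7 and C4-C9. The right-hand side of each is a six-membered ring made of those same six carbons. The new bond on the right-hand side is C4-C5, which closes the ring by joining the two methylene ends of the chain. C7-C2 rises to a double bond; C9-C8 rises to a double bond. C2-C5 drops to a single bond; C8-C7 drops to a single bond; C4-C9 drops to a single bond. The two members differ in one group, on C2. The hydroxymethyl member carries a hydroxymethyl group there, bonded through its methylene carbon; the propanoyl member carries a propanoyl group there, bonded through its carbonyl carbon. On both sides of each reaction the group stands on C2, an atom whose bonds change, and C2 is next to C5, one of the two atoms of the new bond. On the right-hand side C5 stands between C2 and C4.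

At neither level is a structure relaxed again: reactants and products stand as optimised at B3LYP-D3(BJ)/def2-SVP; a difference of 1.0 kcal/mol or less is too close to call; above that, the lower reaction energy is the more negative or less positive one; a reaction energy is, for both members, the difference between the reactant and the product, each at its lowest located minimum, left-hand side subtracted from right-hand side; the reaction energies compared are electronic ones, for the gas phase.

For the reaction energy at B3LYP-D3(BJ)/def2-SVP the calculation returns -20.1 kcal/mol for the hydroxymethyl member and -24.1 kcal/mol for the propanoyl member; the propanoyl member's reaction energy is the lower of the two, by 4.0 kcal/mol.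

At B3LYP-D3(BJ)/def2-TZVP the reaction energy of the hydroxymethyl member is -17.5 kcal/mol and that of the propanoyl member -20.9 kcal/mol; the two differ by 3.4 kcal/mol, with the propanoyl member the lower.

Run the propanoyl member's reaction forwards and the hydroxymethyl member's backwards, on paper: the energy of that exchange is the propanoyl member's reaction energy less the hydroxymethyl member's.

Putting B3LYP-D3(BJ)/def2-TZVP in place of B3LYP-D3(BJ)/def2-SVP shifts the hydroxymethyl member's reaction energy by +2.6 kcal/mol and the propanoyl member's by +3.2 kcal/mol; with its sign, the difference is -4.0 kcal/mol before and -3.4 kcal/mol after the change, 0.6 kcal/mol apart.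

For this class the count runs over 108 pairs, which draw on 88 reactions: this change of level shifts a reaction energy by 3.0 kcal/mol and the difference within a pair by 0.5 kcal/mol, median sizes; in eight pairs out of ten the difference changes by at most 0.8 kcal/mol; a lower member is named at B3LYP-D3(BJ)/def2-SVP in 81 pairs; at B3LYP-D3(BJ)/def2-TZVP that member stays lower in 63, gives way in none, and the call is too close in 18; that count includes this pair.

On a further pair from this class, estimate the difference at B3LYP-D3(BJ)/def2-TZVP by the one at B3LYP-D3(BJ)/def2-SVP; eight times out of ten the two lie within 0.8 kcal/mol; the lower member stays the lower in 63 of 81 pairs that can be ranked; one reaction energy alone shifts by 3.0 kcal/mol in the median, at least double the 0.5 kcal/mol of a difference; what is measured is the change of level, not the error of either level.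

Held against that rule, this pair's difference changes by 0.6 kcal/mol, within the rule's 0.8 kcal/mol; and the propanoyl member keeps the lower reaction energy from B3LYP-D3(BJ)/def2-SVP to B3LYP-D3(BJ)/def2-TZVP.

How often such an estimate holds was counted on some computed cases of the class; for further cases it may hold less often.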